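Student: What happens to the ring closure of an aminopyrrole when I hang a further amino group on the ring?

Tutor: Begin with the single change between the two structures. The amino member starts from `N[c:1]1[cH:3][nH][c:9](N)[cH:4]1`, the hydrogen member from `N[c:9]1[cH:4][cH:1][cH:3][nH]1`. Both carry an amino group on C9, beside the ring nitrogen. The difference is the group on C1: an amino group in one case, a hydrogen atom in the other. Written out with labels, the amino member reacts as `N[c:1]1[cH:4][c:9](N)[nH][cH:3]1>>N[C:1]1=[CH:4][C@@:9]2(N)N[C@@H:3]12` and the hydrogen member as `N[c:9]1[nH][cH:3][cH:1][cH:4]1>>N[C:9]12N[CH:3]1[CH:1]=[CH:4]2`.

Now read off what the step does. C9 and C3 are the two carbon atoms flanking the ring nitrogen, and the C9-C3 bond forms across the ring. The five-membered ring becomes a bicycle: a three-membered ring holding the nitrogen, joined to a four-membered carbon ring along the new bond. C1 is bonded to C3 and to C4. The varied group stands next to an atom that receives the new bond, and on a carbon atom whose own ring bonds are redrawn.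

That leaves several questions. How high is the barrier in each member? How long is C9-C3 at the saddle point, and how far has it come? Where does the step end in energy?

For the energies, the level is ωB97M-V/def2-TZVP//B3LYP-D3(BJ)/def2-SVP in the gas phase and the energies are given in electronic energy, unless something else is named; a barrier is counted from the minimum at the reactant end of the path. The calculation finds that from the hydrogen member to the amino member the barrier in electronic energy above the minimum at the reactant end of the path at ωB97M-V/def2-TZVP//B3LYP-D3(BJ)/def2-SVP in the gas phase goes down by 15.0 kcal/mol, from 96.0 kcal/mol to 81.0 kcal/mol.

Turn to the transition states, where in both members C9 and C3 form a ring of three atoms with the ring nitrogen, while the reacting atoms C9, C4, C1 and C3 form the four-membered ring. The bond to ask about is C9-C3, one end of which is the neighbour of C1. In the optimised structures, C9-C3 at the transition state of the hydrogen member, 1.85 Å, and that bond at the transition state of the amino member, 1.85 Å, are about the same.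

A distance is one way of looking at a bond, and its bond order is another; here the bond orders are of Wiberg's kind, in the IAO basis, at B3LYP-D3(BJ)/def2-SVP. By that reckoning, the share of its change in bond order that C9-C3 has made at the transition state of the amino member, 51%, is larger than that at the transition state of the hydrogen member, 41%. As for the place of the saddle point along the path, the transition state is central in both members.

What remains is the end of the step, the bicyclic product of each member, `NC1=C[C@@]2(N)N[C@@H]12` and `NC12C=CC1N2`. Between the two ends of the path, the reaction energy in electronic energy between the minima at the two ends of the path at ωB97M-V/def2-TZVP//B3LYP-D3(BJ)/def2-SVP in the gas phase for the hydrogen member, 76.2 kcal/mol, is higher than that for the amino member, 66.4 kcal/mol.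

You may also ask what the barriers are at the level of the geometries themselves. There the amino member has an 83.7 kcal/mol barrier in electronic energy above the minimum at the reactant end of the path at B3LYP-D3(BJ)/def2-SVP in the gas phase for the amino member. The hydrogen member has a 98.7 kcal/mol barrier in electronic energy above the minimum at the reactant end of the path at B3LYP-D3(BJ)/def2-SVP in the gas phase for the hydrogen member.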